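`Clc1ccc(/[CH:1]=[S+:7]/[O-:4])cc1.c1coc([C:3]#[CH:2])c1`

Which carbon of the triple bond in `c1coc([C:3]#[CH:2])c1` ends up bonded to C1 of `Clc1ccc(/[CH:1]=[S+:7]/[O-:4])cc1`, and which one to O4?

Start with the three-atom chain. C1 carries a hydrogen and a para-chlorophenyl ring and is double-bonded to S7, and S7 carries O4. Formal charges stand on this chain, plus on S7 and minus on O4. The partner has a terminal triple bond: C2 carries a hydrogen and C3 carries a furan ring. C1 and O4 stand at the two ends of the chain, and the drawn products close a five-membered ring from C1, S7, O4, C2 and C3.

Two paths lead to such a ring. Along the substituted carbon at carbon path, `Clc1ccc(/[CH:1]=[S+:7]/[O-:4])cc1.c1coc([C:3]#[CH:2])c1>>Clc1ccc([C@@H:1]2[S:7][O:4][CH:2]=[C:3]2c2ccco2)cc1`, C1-C3 forms and O4-C2 forms. Along the substituted carbon at oxygen path, `Clc1ccc(/[CH:1]=[S+:7]/[O-:4])cc1.c1coc([C:3]#[CH:2])c1>>Clc1ccc([C@@H:1]2[S:7][O:4][C:3](c3ccco3)=[CH:2]2)cc1`, C1-C2 forms and O4-C3 forms. Each path makes two new bonds, and the names say where the furan-bearing carbon goes: to C1 in the one, to O4 in the other. On both paths C1-S7 drops to a single bond, and the triple bond between C2 and C3 becomes a double bond. The drawn products `Clc1ccc([C@@H:1]2[S:7][O:4][CH:2]=[C:3]2c2ccco2)cc1` and `Clc1ccc([C@H:1]2[CH:2]=[C:3](c3ccco3)[O:4][S:7]2)cc1` carry the furan ring on different ring carbons, beside C1 in the one and beside O4 in the other. What do the two transition states look like, what barrier does each path have, and can those barriers separate the paths?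

By bond order is meant the Wiberg bond order in the IAO basis, at B3LYP-D3(BJ)/def2-SVP. With that measure in hand, how far has each new bond come on the substituted carbon at carbon path? The reacting atoms form a ring of five atoms at the transition state, with C1 paired with C3 and O4 paired with C2. The optimised structure has lengths of 2.41 Å for C1-C3 and 1.95 Å for O4-C2 at the transition state of the substituted carbon at carbon path. C1-C3 has covered 24% of the way to its product bond order, and O4-C2 has covered 36% of the way to its product bond order.

The substituted carbon at oxygen path pairs the atoms the other way round, C1 with C2 and O4 with C3, again in a ring of five atoms at the transition state. Its computed structure has lengths of 2.04 Å for C1-C2 and 2.55 Å for O4-C3 at the transition state of the substituted carbon at oxygen path. C1-C2 has covered 43% of the way to its product bond order, and O4-C3 has covered 15% of the way to its product bond order.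

What barrier belongs to each of these two structures? Energies are given in electronic energy at ωB97M-V/def2-TZVP//B3LYP-D3(BJ)/def2-SVP in the gas phase, unless something else is named, and a barrier is counted from the separated molecules. In the calculation, the barrier in electronic energy above the separated molecules at ωB97M-V/def2-TZVP//B3LYP-D3(BJ)/def2-SVP in the gas phase on the substituted carbon at oxygen path, 19.3 kcal/mol, and that on the substituted carbon at carbon path, 18.6 kcal/mol, are about the same.

Can these two barriers separate the paths? The barrier in electronic energy above the separated molecules at ωB97M-V/def2-TZVP//B3LYP-D3(BJ)/def2-SVP in the gas phase of the substituted carbon at carbon path and that of the substituted carbon at oxygen path lie 0.7 kcal/mol apart, which counts as about the same. The substituted carbon at carbon path and the substituted carbon at oxygen path lie too close to name a winner.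

Where do the two transition states stand on their paths? The transition state is early in both paths. Within the substituted carbon at oxygen path, the two new bonds can be set side by side: C1-C2 is further along than O4-C3 at the transition state of the substituted carbon at oxygen path.

What of the two rings at the far side of the transition states? Each has lost the formal charges of the chain, and each keeps a double bond between C2 and C3. For these products, the reaction energy in electronic energy between the separate, relaxed molecules of the two sides at ωB97M-V/def2-TZVP//B3LYP-D3(BJ)/def2-SVP in the gas phase on the substituted carbon at oxygen path, -54.5 kcal/mol, and that on the substituted carbon at carbon path, -55.0 kcal/mol, are about the same.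

One more pair of barriers comes from the level used for the geometries: the barrier in electronic energy above the separated molecules at B3LYP-D3(BJ)/def2-SVP in the gas phase on the substituted carbon at oxygen path, 9.5 kcal/mol, is higher than that on the substituted carbon at carbon path, 7.8 kcal/mol.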